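The reactant `C[C:8]1=[C:9](C(=O)N(C)C)[CH2:5][S:1](=O)(=O)[CH2:2]1` is a five-membered ring. S1 carries two oxygens and is bonded to two methylene carbons, C2 and C5. C8 and C9 are joined by the ring double bond, and they are the two ring atoms not bonded to S1. C8 bears a methyl group and C9 a dimethylamide group. Neither group stands on a carbon bonded to sulfur. In the step, C5-S1 and C2-S1 break, C5-C9 and C8-C2 each rise to a double bond, and C9-C8 drops to a single bond. The products are the diene `C=C(C)C(=C)C(=O)N(C)C` and sulfur dioxide.

The forecaster pictured one concerted extrusion of sulfur dioxide. The forecaster reasoned that the cost of losing two carbon-sulfur bonds would be repaid only in part by incipient conjugation at the saddle point. Groups placed off the breaking bonds should shift the barrier only a little from that of the unsubstituted parent, and the amide should push it slightly upward. The forecaster reasoned that two sigma bonds are traded for one pi bond plus a very stable sulfur dioxide. It expected the separated products to lie above the reactant in electronic energy.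

What follows is electronic energy at ωB97M-V/def2-TZVP on geometries from B3LYP-D3(BJ)/def2-SVP in the gas phase wherever nothing else is named, with each barrier counted from the reactant at its lowest located minimum. For the climb to the saddle point, the calculation arrives at a barrier of 35.5 kcal/mol in electronic energy above the reactant at its lowest located minimum at ωB97M-V/def2-TZVP//B3LYP-D3(BJ)/def2-SVP in the gas phase. The blind forecast of 35.0 kcal/mol for the barrier in electronic energy above the reactant at its lowest located minimum at ωB97M-V/def2-TZVP//B3LYP-D3(BJ)/def2-SVP in the gas phase lies 0.5 kcal/mol under the calculated value and counts as a hit. Between reactant and products the calculation finds a 20.5 kcal/mol reaction energy in electronic energy between the separate, relaxed molecules of the two sides at ωB97M-V/def2-TZVP//B3LYP-D3(BJ)/def2-SVP in the gas phase. For the balance between the two sides, the blind forecast of 6.0 kcal/mol for the reaction energy in electronic energy between the separate, relaxed molecules of the two sides at ωB97M-V/def2-TZVP//B3LYP-D3(BJ)/def2-SVP in the gas phase lies 14.5 kcal/mol under the calculated value.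

The same saddle point can be quoted in other kinds of energy. With zero-point energy included, the step has a barrier of 33.5 kcal/mol in electronic energy with zero-point energy above the reactant at its lowest located minimum at ωB97M-V/def2-TZVP//B3LYP-D3(BJ)/def2-SVP in the gas phase. The enthalpy counterpart is a barrier of 33.8 kcal/mol in enthalpy above the reactant at its lowest located minimum at ωB97M-V/def2-TZVP//B3LYP-D3(BJ)/def2-SVP in the gas phase. Passing to free energy, the calculation reports a barrier of 33.2 kcal/mol in free energy (harmonic, 1 atm) above the reactant at its lowest located minimum at ωB97M-V/def2-TZVP//B3LYP-D3(BJ)/def2-SVP in the gas phase. Treating the low modes after Grimme gives a barrier of 33.2 kcal/mol in free energy (low modes after Grimme, 1 atm) above the reactant at its lowest located minimum at ωB97M-V/def2-TZVP//B3LYP-D3(BJ)/def2-SVP in the gas phase. The standard state of a free energy for a dissolved species is the reference concentration at which each species is counted, a fixed number of moles per litre. On that footing the step has a barrier of 33.2 kcal/mol in free energy (low modes after Grimme, 1 M) above the reactant at its lowest located minimum at ωB97M-V/def2-TZVP//B3LYP-D3(BJ)/def2-SVP in the gas phase. Set against the bare electronic energy, going from electronic energy to free energy (low modes after Grimme, 1 M) at B3LYP-D3(BJ)/def2-SVP in the gas phase lowers the barrier, counted from the reactant at its lowest located minimum, by 2.3 kcal/mol.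

The starting point of the count is a separate matter. The minimum at the reactant end of the path is a zero of its own, and from it the calculation has a barrier of 35.4 kcal/mol in electronic energy above the minimum at the reactant end of the path at ωB97M-V/def2-TZVP//B3LYP-D3(BJ)/def2-SVP in the gas phase.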